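What sits on the reacting atoms? The reactant is `CO[B:7](OC)[CH2:8]/[CH:4]=[CH:1]/C(F)(F)F`. Its boron, B7, carries two methoxy groups and the methylene carbon C8. C8 is bonded to C4, and C4 is joined by a double bond to C1. C4 carries one hydrogen and no other substituent. C1 carries one hydrogen and the trifluoromethyl group. The chain therefore reads boron, methylene, then the two alkene carbons, with the trifluoromethyl group on the end carbon that has no bond to boron.

Where does the boron end up? The product is `CO[B:7](OC)[C@H:1](C(F)(F)F)[CH:4]=[CH2:8]`. B7 now stands on C1, the carbon with the trifluoromethyl group, and C8 has become the methylene end of a double bond to C4. The two methoxy groups stay on B7 on both sides of the arrow, and no atom enters or leaves, so reactant and product are isomers. C1 is an alkene carbon in the reactant. In the product it bears four different groups: hydrogen, the trifluoromethyl group, B7 and the vinyl group made of C4 and C8, and it is drawn as a stereocentre.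

Which bonds have to change? One bond forms, B7-C1, and one breaks, B7-C8. C8-C4 rises to a double bond and C4-C1 drops to a single bond. The boron thus passes from one end of the allyl chain to the other, across C4, which keeps its hydrogen and stays bonded to both C8 and C1. The trifluoromethyl group and the methoxy groups keep their connections as drawn.

How high is the barrier to this shift?

Energies are electronic, at B3LYP-D3(BJ)/def2-SVP; the barrier is counted from the minimum at the reactant end of the path; each number in a solvent rests on single points at the gas-phase geometries and is set against the gas phase; 0.5 kcal/mol or less counts as about the same.

For the passage of B7 from C8 to C1, the calculation gives a barrier of 40.7 kcal/mol in the gas phase.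

C1 is the atom that receives B7 in this step, and C8 is the atom that gives it up.

Acetonitrile lowers the barrier by 1.1 kcal/mol in the conductor-like model and lowers it by 0.7 kcal/mol in SMD.

Toluene lowers the barrier by 0.5 kcal/mol in the conductor-like model and raises it by 0.1 kcal/mol in SMD: both count as about the same as in the gas phase.

Of the two solvents in the conductor-like model, acetonitrile gives the lower barrier, by 0.6 kcal/mol.

The charges are IAO charges.

The labelled atoms are the boron B7 and the chain carbons C8, C4 and C1: B7-C1 forms, B7-C8 breaks, C8-C4 rises to a double bond and C4-C1 drops to a single bond.

At the transition state the labelled atoms bear about as much charge, signs aside, as at the reactant end of the path.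

In every 100 steps computed alike whose labelled atoms bear about as much charge, signs aside, at the transition state, acetonitrile in the conductor-like model lowers the barrier in 46, raises it in 18 and leaves it about the same in 36: this step belongs to the 46 with the lower barrier; in SMD acetonitrile lowers this step's barrier.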